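Look at the two molecules as drawn, and do that ahead of anything else. In `CC/[CH:4]=[N+:5](/C)[O-:9]` C4 carries the ethyl group and one hydrogen, and it is doubly bonded to N5, which bears the methyl group and O9 with its negative charge. In `c1coc([C:1]#[CH:6])n1` the triple bond runs between C1, which carries the oxazole ring, and C6, which carries a hydrogen. So one molecule offers an ethyl-bearing carbon end and an oxygen end, and the other offers a ring-bearing carbon end and a hydrogen-bearing carbon end.

In how many ways can these ends meet? In two. On the substituted carbon at carbon path, `CC/[CH:4]=[N+:5](/C)[O-:9].c1coc([C:1]#[CH:6])n1>>CC[C@H:4]1[N:5](C)[O:9][CH:6]=[C:1]1c1ncco1`, C4-C1 and O9-C6 form. On the substituted carbon at oxygen path, `CC/[CH:4]=[N+:5](/C)[O-:9].c1coc([C:1]#[CH:6])n1>>CC[C@H:4]1[N:5](C)[O:9][C:1](c2ncco2)=[CH:6]1`, C4-C6 and O9-C1 form. Each path closes a ring of five atoms, and in each C4-N5 drops to a single bond and C1-C6 drops from a triple to a double bond. You can tell the products apart at a glance: the oxazole ring stands on the carbon next to C4 in `CC[C@@H:4]1[C:1](c2ncco2)=[CH:6][O:9][N:5]1C` and on the carbon next to O9 in `CC[C@@H]1C=C(c2ncco2)ON1C`.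

What would you expect from the structures alone? The forecaster reasoned that joining C4 to C1 would bring two substituents together at the new bond. It thought that O9 would be the electron-rich end of its molecule and C4 the electron-poor end. It argued that C6 would carry the larger coefficient in the unfilled orbital of the alkyne. It reasoned that the bond to C4 would form ahead of the bond to oxygen, and it expected negative charge to gather on the alkyne carbon that oxygen was still approaching. It judged that C1 would be the better carbon for that charge because the oxazole ring could delocalize it. The forecaster expected that the substituted carbon at oxygen path would have the lower barrier, and it guessed how large the gap would be.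

Here the level is ωB97M-V/def2-TZVP//B3LYP-D3(BJ)/def2-SVP in the gas phase, energies are told in electronic energy and a barrier is measured from the separated molecules, save where something else is named. On the direction, the blind forecast that the substituted carbon at oxygen path would have the lower barrier does not hold: the barrier in electronic energy above the separated molecules at ωB97M-V/def2-TZVP//B3LYP-D3(BJ)/def2-SVP in the gas phase on the substituted carbon at oxygen path, 12.6 kcal/mol, is higher than that on the substituted carbon at carbon path, 8.1 kcal/mol. The blind forecast of 1.8 kcal/mol for the gap by which the substituted carbon at oxygen path would lie below the other, both barriers taken in electronic energy above the separated molecules at ωB97M-V/def2-TZVP//B3LYP-D3(BJ)/def2-SVP in the gas phase, came out 6.3 kcal/mol too large.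

The difference between the two barriers comes next: the barrier in electronic energy above the separated molecules at ωB97M-V/def2-TZVP//B3LYP-D3(BJ)/def2-SVP in the gas phase of the substituted carbon at carbon path lies 4.5 kcal/mol below that of the substituted carbon at oxygen path. The substituted carbon at carbon path is favoured over the substituted carbon at oxygen path, of the paths computed.

What sets the two transition states apart? The charges are IAO charges and the bond orders are of Wiberg's kind, in the IAO basis, at B3LYP-D3(BJ)/def2-SVP. How evenly do the two new bonds grow on each path? For that question you want one number from each transition state: the synchronicity at the transition state of the substituted carbon at carbon path, 0.98, is larger than that at the transition state of the substituted carbon at oxygen path, 0.71. Now take the bonds by name. O9-C6 and C4-C1 are about equally far along at the transition state of the substituted carbon at carbon path. On the other side of the fork, at the transition state of the substituted carbon at oxygen path, C4-C6 is further along than O9-C1.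

Where along the path do the two transition states stand? The transition state is early in both paths. The two paths are about the same in the mean share of their change in bond order that the two forming bonds have made, the charge on C4 and the charge on O9, all at the transition state.

What do the two alkyne carbons carry at these saddle points? On the one path you find -0.14 e on C1 at the transition state of the substituted carbon at carbon path, beside -0.12 e on C6. The other path has -0.02 e on C1 at the transition state of the substituted carbon at oxygen path, beside -0.21 e on C6. The forecaster's guess that negative charge would gather on the alkyne carbon that oxygen was still approaching, C1 on this path, does not hold.

Turn now to the two products. The reaction energy in electronic energy between the separate, relaxed molecules of the two sides at ωB97M-V/def2-TZVP//B3LYP-D3(BJ)/def2-SVP in the gas phase on the substituted carbon at oxygen path, -52.0 kcal/mol, is higher than that on the substituted carbon at carbon path, -56.3 kcal/mol.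

And how do the barriers look with the method used for the geometries? The barrier in electronic energy above the separated molecules at B3LYP-D3(BJ)/def2-SVP in the gas phase on the substituted carbon at oxygen path, 7.0 kcal/mol, is higher than that on the substituted carbon at carbon path, 3.6 kcal/mol.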